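`CC(=O)c1ccc(/[N:7]=[CH:9]/[CH:4]=[C:2](C)[CH3:3])cc1>>CC(=O)c1ccc([NH:7]/[CH:9]=[CH:4]\[C:2](C)=[CH2:3])cc1`

`C[C:2]([CH3:3])=[CH:4]/[CH:9]=[N:7]/C1CC1>>C[C:2](=[CH2:3])/[CH:4]=[CH:9]\[NH:7]C1CC1`

The two reactions drawn here belong to one class: read from left to right, each is a [1,5] sigmatropic shift of hydrogen from a methyl group, cis to the imine carbon and facing the lone pair of nitrogen, to the nitrogen of a 1-azadiene, giving a dienamine.

Common to the 4-acetylphenyl member and the cyclopropyl member is the whole reacting chain. In each reactant N7 is double-bonded to C9, C9 is joined by a single bond to C4, and C4 is double-bonded to C2. C2 bears two methyl groups: C3 is the carbon of the one that gives up H3, and the other keeps all its bonds. In both reactions H3-C3 breaks and H3-N7 forms. In the same step C3-C2 rises to a double bond, C4-C9 rises to a double bond, C2-C4 drops to a single bond and C9-N7 drops to a single bond.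

The one group that is changed is the substituent on N7, an atom that gains a bond in the reaction. The 4-acetylphenyl member carries a six-membered benzene ring with an acetyl group opposite its point of attachment; the cyclopropyl member carries a three-membered carbon ring. Each group is attached through one ring carbon, and the bonds within each group stay as drawn. The products are dienamines in which N7 carries the former H3 and the changed group, C9 and C4 are joined by a double bond, and C2 bears the methylene end C3 and the untouched methyl group.

All barriers here are electronic energies from one level, B3LYP-D3(BJ)/def2-SVP; at 1.0 kcal/mol or less a gap counts as too close to call; one set of geometries, from the gas phase, serves both media; a barrier means, for both members, the height above the reactant at its lowest located minimum. The 4-acetylphenyl member's barrier stands at 24.7 kcal/mol and the cyclopropyl member's at 28.6 kcal/mol in the gas phase: the two lie 3.9 kcal/mol apart, and the 4-acetylphenyl member has the lower barrier. The 4-acetylphenyl member comes to a barrier of 24.9 kcal/mol in a conductor-like polarizable continuum model of acetonitrile, the cyclopropyl member to one of 30.0 kcal/mol; the 4-acetylphenyl member's is the lower by 5.1 kcal/mol. The barriers move by +0.2 kcal/mol for the 4-acetylphenyl member and by +1.4 kcal/mol for the cyclopropyl member between the gas phase and the conductor-like model of acetonitrile; with its sign, as the cyclopropyl member's barrier less the 4-acetylphenyl member's, the gap reads +3.9 kcal/mol and then +5.1 kcal/mol: a move of 1.2 kcal/mol. Over 163 counted pairs, made of 135 reactions of this class, a barrier's move has a median size of 0.5 kcal/mol, a gap's move one of 0.4 kcal/mol, and eight of ten gaps move by no more than 1.0 kcal/mol; 91 of the pairs have a gap that is called in the gas phase: in the conductor-like model of acetonitrile the order is kept in 85 of these, turned round in none and too close to call in 6; the class's count takes in this pair too. With a further pair of the class in view, the gap in the gas phase stands for the gap in the conductor-like model of acetonitrile, give or take 1.0 kcal/mol in eight cases of ten; against a gap's 0.4 kcal/mol, a barrier's own median move is 0.5 kcal/mol: more, but not twice as much; the 1.0 kcal/mol comes from the spread of the gaps' moves and says nothing of the error of the continuum model. The gap of this pair moves by 1.2 kcal/mol, which lies beyond the 1.0 kcal/mol that covers eight cases of ten; and the order stands: the lower barrier is the 4-acetylphenyl member's in the gas phase and in the conductor-like model of acetonitrile.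

How often such an estimate holds was counted on some computed cases of the class; for further cases it may hold less often.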